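`CC(C)(C)O[C:8]1=[CH:7][C:9](=O)[C@@H:3]1C>>CC(C)(C)O/[C:8](=[CH:3]/C)[CH:7]=[C:9]=O`

`C[C@@H:3]1[C:9](=O)[CH:7]=[C:8]1c1c(F)c(F)c(F)c(F)c1F>>C/[CH:3]=[C:8](/c1c(F)c(F)c(F)c(F)c1F)[CH:7]=[C:9]=O`

The two reactions shown share their class: either one, taken from left to right as drawn, is an electrocyclic ring opening of a cyclobutenone to a vinylketene.

One group on one carbon separates the two structures: the tert-butoxy member carries a tert-butoxy group on C8, bound through its oxygen, and the pentafluorophenyl member carries a pentafluorophenyl group on C8, bound through a ring carbon. The left-hand side of each reaction is a single molecule, a cyclobutenone with a four-membered ring. Within that ring, C9 is the carbonyl carbon, C3 bears the methyl group, C7 bears a hydrogen, and C7-C8 is the double bond. The right-hand side is again a single molecule, an open-chain vinylketene, and the ring is gone. In both members, C9-C3 breaks. C8-C3 rises to a double bond, C9-C7 rises to a double bond, and C7-C8 drops to a single bond. The chain on the right-hand side runs from the methyl group through C3, C8 and C7 to C9, which ends in the carbonyl oxygen. On the left-hand side, the changed group stands on an atom whose bonds change: C8 is an end of C7-C8 and of C8-C3, and it is next to C3, an end of the bond that breaks. On the right-hand side the group stands on C8 as well, now a carbon of the double bond to C3 and singly bonded to C7.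

Right-hand side less left-hand side, taken between the reactant and the product, each at its lowest located minimum: that is either member's reaction energy; gas phase and electronic energy are common to the four reaction energies; reactants and products keep the structures optimised at B3LYP-D3(BJ)/def2-SVP, at whichever level their energy is computed; reaction energies are ranked with their signs, the more negative being the lower, and not ranked at 1.0 kcal/mol or less apart.

At B3LYP/def2-SVP the reaction energy of the tert-butoxy member is 8.3 kcal/mol and that of the pentafluorophenyl member 1.1 kcal/mol; the two differ by 7.2 kcal/mol, with the pentafluorophenyl member the lower.

The reaction energies at B3LYP-D3(BJ)/def2-SVP are 6.8 kcal/mol (the tert-butoxy member) and 0.5 kcal/mol (the pentafluorophenyl member); the two differ by 6.3 kcal/mol, with the pentafluorophenyl member the lower.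

The pentafluorophenyl member's reaction energy less the tert-butoxy member's equals the energy of an exchange on paper, in which the pentafluorophenyl member's reaction runs forwards and the tert-butoxy member's backwards.

From B3LYP/def2-SVP to B3LYP-D3(BJ)/def2-SVP, -1.5 kcal/mol is the shift of the tert-butoxy member's reaction energy and -0.6 kcal/mol that of the pentafluorophenyl member's; with its sign, the difference is -7.2 kcal/mol before and -6.3 kcal/mol after the change, 0.9 kcal/mol apart.

For this class the count runs over 350 pairs, which draw on 307 reactions: signs aside, the median is 0.6 kcal/mol for a reaction energy's shift and 0.4 kcal/mol for a difference's change, and 0.8 kcal/mol bounds the change in eight pairs out of ten; a lower member is named at B3LYP/def2-SVP in 253 pairs; at B3LYP-D3(BJ)/def2-SVP that member stays lower in 238, gives way in none, and the call is too close in 15; this pair was itself counted.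

For one more pair from the class, take the difference at B3LYP-D3(BJ)/def2-SVP to be its value at B3LYP/def2-SVP: within 0.8 kcal/mol of that value eight times out of ten; in 238 of the 253 ranked pairs the lower member stays the same; single reaction energies are shifted more, but less than twice as much: 0.6 kcal/mol against 0.4 kcal/mol in the median; whether either level is right in itself, these counts do not say.

Held against that rule, this pair's difference changes by 0.9 kcal/mol, outside the rule's 0.8 kcal/mol; at B3LYP/def2-SVP as at B3LYP-D3(BJ)/def2-SVP, the lower reaction energy belongs to the pentafluorophenyl member.

How often such an estimate holds was counted on some computed cases of the class; for further cases it may hold less often.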